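The bonds to be made and broken are read off the labelled reaction: `CC(C)[C:7]#[N+:9][O-:1].CS/[CH:3]=[CH:6]/C>>CS[C@@H:3]1[O:1][N:9]=[C:7](C(C)C)[C@H:6]1C`. As drawn, from left to right, this step is a 1,3-dipolar cycloaddition of a nitrile oxide to an alkene. Two bonds form, C7-C6 and O1-C3, and no bond breaks outright. In the nitrile oxide `CC(C)[C:7]#[N+:9][O-:1]`, C7 carries an isopropyl group and a triple bond to N9; N9 bears a formal positive charge and is joined to O1, which bears a formal negative charge. The alkene `CS/[CH:3]=[CH:6]/C` has its double bond between C3 and C6. C3 carries a methylthio group and one hydrogen, C6 a methyl group and one hydrogen, and the sulfur atom and the methyl carbon stand on opposite sides of the double bond. In the product `CS[C@@H:3]1[O:1][N:9]=[C:7](C(C)C)[C@H:6]1C`, C7-N9 drops to a double bond and C6-C3 drops to a single bond. The atoms C3, O1, N9, C7 and C6 make up a five-membered ring that bears no formal charge. C3 now holds both O1 and the sulfur atom, and C3 and C6 are stereocentres. Every structure stays as optimised in the gas phase; a solvent model changes the energy alone; all barriers rest on electronic energies from B3LYP-D3(BJ)/def2-SVP; each barrier stands above the separated molecules. This step's barrier stands at 6.6 kcal/mol in the gas phase and at 7.7 kcal/mol in a conductor-like polarizable continuum model of toluene, a shift of +1.1 kcal/mol with the change of medium. With 1,540 steps of this class counted, the median shift of the barrier is +0.9 kcal/mol; eight of ten lie between +0.5 kcal/mol and +1.5 kcal/mol; this step is one of the counted; it lies within that span. Turning to a further step of this class, the class's rule gives that step's barrier in the conductor-like model of toluene as the one in the gas phase plus 0.9 kcal/mol; the margin on that is 0.6 kcal/mol, the farthest that the span runs from its median; such a margin leaves the continuum model's own error aside; the margin of this class is larger than half of its median shift (0.6 kcal/mol against 0.9 kcal/mol): in eight of ten counted steps the barrier shifts the same way, by +0.5 kcal/mol at one end and +1.5 kcal/mol at the other. Worked through for this step, 6.6 kcal/mol plus 0.9 kcal/mol equals 7.5 kcal/mol, beside 7.7 kcal/mol computed in the conductor-like model of toluene; the two lie 0.2 kcal/mol apart, inside the margin; without the 0.9 kcal/mol of the rule the gap is 1.1 kcal/mol.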